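`C/[N:7]=[N+:9](\C)[N-:1]c1cccc(F)c1.Br[C:3]#[CH:2]>>C[N:7]1[N:9](C)[N:1](c2cccc(F)c2)[C:3](Br)=[CH:2]1`

`C/[N:7]=[N+:9](\C)[N-:1]C(=O)C(F)(F)F.Br[C:3]#[CH:2]>>C[N:7]1[N:9](C)[N:1](C(=O)C(F)(F)F)[C:3](Br)=[CH:2]1`

The two reactions drawn here belong to one class: read from left to right, each is a 1,3-dipolar cycloaddition of an azimine to an alkyne.

The two structures differ in one group on N1: the 3-fluorophenyl member has a 3-fluorophenyl ring there, and the trifluoroacetyl member has a trifluoroacetyl group. Each azimine is an open chain of three nitrogens. N7 carries a methyl group and is double-bonded to N9; N9 carries another methyl group and a formal positive charge; N1 carries the formal negative charge and the varied group. The partner in both reactions is bromoacetylene, a two-carbon alkyne with bromine on C3 and hydrogen on C2.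

Two bonds form in each reaction: N7-C2 and N1-C3. No bond breaks as drawn. N7-N9 drops to a single bond, and C2-C3 goes from a triple bond to a double bond.

The varied group stands directly on a reacting atom: N1-C3 forms at the nitrogen that carries it. In the 3-fluorophenyl member a ring carbon is bonded to N1, and the fluorine stands meta to that carbon. In the trifluoroacetyl member the carbonyl carbon is bonded to N1, and the three fluorines stand on the carbon next to the carbonyl.

Each product is an uncharged five-membered ring of three nitrogens and two carbons, in the order N7, N9, N1, C3, C2. Its substituents stay on the atoms that carried them in the starting materials.

Each structure is the one optimised in the gas phase, with the solvent model added by a single-point calculation; two barriers that lie 1.0 kcal/mol or less apart count as too close to call; every barrier below is an electronic energy at B3LYP-D3(BJ)/def2-SVP; the two barriers have the same kind of zero: the separated molecules.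

In the gas phase one finds a barrier of 11.0 kcal/mol for the 3-fluorophenyl member and of 7.8 kcal/mol for the trifluoroacetyl member; the gap is 3.2 kcal/mol, and the lower barrier is the trifluoroacetyl member's.

In a conductor-like polarizable continuum model of acetonitrile the barrier is 12.9 kcal/mol for the 3-fluorophenyl member and 11.6 kcal/mol for the trifluoroacetyl member: the two lie 1.3 kcal/mol apart, and the trifluoroacetyl member has the lower barrier.

Between the gas phase and the conductor-like model of acetonitrile the two barriers move by +1.9 kcal/mol (the 3-fluorophenyl member) and +3.8 kcal/mol (the trifluoroacetyl member); the trifluoroacetyl member's barrier less the 3-fluorophenyl member's makes a gap of -3.2 kcal/mol before the change and of -1.3 kcal/mol after, a move of 1.9 kcal/mol.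

With 354 pairs of 297 reactions of this class counted, a barrier's move has a median size of 3.7 kcal/mol, a gap's move one of 1.1 kcal/mol, and eight of ten gaps move by no more than 2.1 kcal/mol; the order that is called in the gas phase, in 213 pairs, stands in the conductor-like model of acetonitrile in 173, is turned round in 2 and is too close to call in 38; the class's count takes in this pair too.

If a further pair of this class is in question, the gap in the gas phase stands for the gap in the conductor-like model of acetonitrile, give or take 2.1 kcal/mol in eight cases of ten; the barriers themselves move at least twice as far: 3.7 kcal/mol in the median against 1.1 kcal/mol; none of these numbers says how accurate the continuum model is.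

Worked on this pair: a move of 1.9 kcal/mol, within the allowance of 2.1 kcal/mol; the pair's order holds: the trifluoroacetyl member has the lower barrier in the gas phase and in the conductor-like model of acetonitrile.

How often such an estimate holds was counted on some computed cases of the class; for further cases it may hold less often.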